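On seeing the structures, the forecaster thought of a cycloaddition in which a linear three-atom unit would add across a double bond in a single event. The drawn structures give the frame for that thought. The reaction is `Fc1ccc([C:4]#[N+:8][O-:5])cc1.C/[CH:7]=[CH:9]/Cl>>C[C@H:7]1[O:5][N:8]=[C:4](c2ccc(F)cc2)[C@@H:9]1Cl`, and partner A is `[O-:5][N+:8]#[C:4]c1ccc(F)cc1`, which bears C4, O5 and N8, and partner B is `C/[CH:7]=[CH:9]/Cl`, which bears C7 and C9. In partner A the carbon C4 is attached to the fluorinated aryl ring and is tied to N8, which in turn bears O5 with its formal negative charge. In partner B the carbon C7 bears the methyl group and C9 bears the chlorine. The product is a five-membered ring that holds all of these atoms, so C4-C9 forms and O5-C7 forms.

The forecaster reasoned that the carbon end of the three-atom unit should be its more reactive end. It reasoned further that the chlorine-bearing carbon of the alkene should be the more electrophilic one. The carbon-carbon contact was therefore expected to be the tighter of the two at the saddle point, and the carbon-oxygen contact was expected to stay longer. The forecaster argued that the methyl group would push the oxygen side further out, while the chlorine would draw the carbon end in. To the forecaster the aryl ring with its fluorine was largely a spectator. For the height of the climb, the forecaster assumed that additions of this kind to simple alkenes would cost a moderate amount. It thought that counting from the encounter complex would add something to that amount, and that an alkene substituted at both ends would add a little again. As to the position of the saddle point, the forecaster pictured two partial bonds still long beside a three-atom unit that would already be bending. It concluded that the transition state should lie midway and called it central.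

The calculation can now be followed item by item, beginning with the geometry. According to the computed path, the path runs in one stage, and at its saddle point the reacting atoms form a ring of five atoms. The optimised structure there has a single imaginary frequency of 451i cm-1. Within that vibration C4-C9 makes up 66% of the stretching of the two forming bonds in the imaginary mode, and O5-C7 makes up 34% of the stretching of the two forming bonds in the imaginary mode. The carbon-carbon contact comes with a C4-C9 distance of 2.20 Å at the transition state. The forecast of 2.20 Å for C4-C9 is exactly the calculated value and counts as a hit. On the oxygen side the same structure has an O5-C7 distance of 2.28 Å. For this second contact, the forecast of 2.42 Å for O5-C7 is 0.14 Å longer than the calculated value and counts as a hit. For scale, the ring once closed shows a C4-C9 distance of 1.51 Å at the product end of the path and an O5-C7 distance of 1.45 Å.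

The energies need a convention: barriers are counted from the complex of the two partners; unless something else is named they are given in electronic energy, in the gas phase, at ωB97M-V/def2-TZVP//B3LYP-D3(BJ)/def2-SVP. One way into the climb is to ask what each partner pays to reach its shape at the saddle point. In that analysis, the 20.3 kcal/mol of electronic energy to distort partner A, the 6.2 kcal/mol of electronic energy to distort partner B and the electronic interaction energy of -17.0 kcal/mol between them add up to the barrier of 9.5 kcal/mol in electronic energy above the separated molecules at B3LYP-D3(BJ)/def2-SVP in the gas phase. Counted from the complex, the calculation gives a barrier in electronic energy above the complex of the two partners at ωB97M-V/def2-TZVP//B3LYP-D3(BJ)/def2-SVP in the gas phase that comes to 19.9 kcal/mol. On the height of the climb, then, the blind forecast of 14.5 kcal/mol for the barrier in electronic energy above the complex of the two partners at ωB97M-V/def2-TZVP//B3LYP-D3(BJ)/def2-SVP in the gas phase lies 5.4 kcal/mol under the calculated value. Beyond the saddle point the ring closure ends with a -45.4 kcal/mol reaction energy in electronic energy between the minima at the two ends of the path at ωB97M-V/def2-TZVP//B3LYP-D3(BJ)/def2-SVP in the gas phase.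

What remains is the question of how far the electronic reorganisation has come at the saddle point. A word on terms: by bond order is meant the Wiberg bond order in the IAO basis, by charge the IAO charge, at B3LYP-D3(BJ)/def2-SVP. The two new contacts appear as C4-C9 with a bond order of 0.31 at the transition state and O5-C7 with a bond order of 0.23. Among the bonds already present in the partners, the analysis finds C4-N8 with a bond order of 2.05, C9-C7 with a bond order of 1.60 and O5-N8 with a bond order of 1.40. Expressed as progress, the two forming bonds have made 28% of their change in bond order on average. The flow of charge between the molecules is also quantified: partner A has taken up 0.04 e of charge at the transition state. Concerning the place of the saddle point along the path, the blind forecast that the transition state would be central does not hold: the saddle point is early.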